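The isopropyl member: `CC(C)[C:6]1=[C:9](Cl)[C:4](=[O:3])[C:5](=[O:10])[O:2]1>>CC(C)[C:6]([C:9](Cl)=[C:4]=[O:3])=[O:2].[C-:5]#[O+:10]`. The 3-chlorophenyl member: `Clc1cccc([C:6]2=[C:9](Cl)[C:4](=[O:3])[C:5](=[O:10])[O:2]2)c1>>[O+:10]#[C-:5].Clc1cccc([C:6](=[O:2])[C:9](Cl)=[C:4]=[O:3])c1`.

One class holds both reactions shown: taken from left to right as drawn, either one is a loss of carbon monoxide from a furan-2,3-dione to an alpha-oxoketene.

Start with what both reactions share: the left-hand side is one molecule, the right-hand side is two, and each label means the same atom in the isopropyl member and the 3-chlorophenyl member. On the left stands a five-membered ring. Going round it: O2, C5, C4, C9, C6, and back to O2. C5 carries O10 and C4 carries O3, each as a carbonyl, C9 bears a chlorine, and C9-C6 is the ring's double bond. On the right stand carbon monoxide, made of C5 and O10, and an open chain running O2, C6, C9, C4, O3: C6 is now a ketone carbon, and C9, C4 and O3 make up the ketene unit.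

Gone from the right-hand side: O2-C5 and C5-C4, so two bonds break and the ring is open. New on the right-hand side: O2-C6 rises to a double bond, C4-C9 rises to a double bond, and C5-O10 is a triple bond. C9-C6 drops to a single bond.

The one group that changes sits on C6: isopropyl, attached through its central carbon, or 3-chlorophenyl, attached through a ring carbon. On both sides that puts it directly on an atom whose bonds change, as a ring substituent on the left and on the ketone carbon on the right. C6 is next to O2, one end of the broken O2-C5. C4 and C5 are further off.

Only the medium changes; the reaction energies stay electronic and at B3LYP-D3(BJ)/def2-SVP; the structures of reactants and products were optimised once, in the gas phase, and both media use them; either member's reaction energy is a difference between the separate, relaxed molecules of the two sides: right-hand side less left-hand side; two reaction energies within 1.0 kcal/mol of each other are too close to call; otherwise the more negative one is named as the lower.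

The isopropyl member has a reaction energy of 25.3 kcal/mol in the gas phase, the 3-chlorophenyl member one of 28.6 kcal/mol; the isopropyl member's reaction energy is the lower of the two, by 3.3 kcal/mol.

In a conductor-like polarizable continuum model of acetonitrile the reaction energy of the isopropyl member is 27.6 kcal/mol and that of the 3-chlorophenyl member 30.5 kcal/mol; the two differ by 2.9 kcal/mol, with the isopropyl member the lower.

On paper, the 3-chlorophenyl member's reaction forwards and the isopropyl member's backwards add up to an exchange, whose energy is the 3-chlorophenyl member's reaction energy less the isopropyl member's.

Between the gas phase and the conductor-like model of acetonitrile the shifts in reaction energy are +2.3 kcal/mol for the isopropyl member, +1.9 kcal/mol for the 3-chlorophenyl member; the difference was +3.3 kcal/mol and becomes +2.9 kcal/mol: a change of 0.4 kcal/mol.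

For this class the count runs over 341 pairs, which draw on 235 reactions: one reaction energy shifts by 1.7 kcal/mol and a pair's difference by 0.4 kcal/mol (median sizes); in eight pairs out of ten the difference changes by 1.0 kcal/mol at most; 196 pairs can be ranked in the gas phase, and in the conductor-like model of acetonitrile the ranking is unchanged in 185, reversed in 1 and lost, as too close, in 10; this pair was itself counted.

On a further pair from this class, estimate the difference in the conductor-like model of acetonitrile by the one in the gas phase; eight times out of ten the two lie within 1.0 kcal/mol; in 185 of the 196 ranked pairs the lower member stays the same; for a single reaction energy the median shift is 1.7 kcal/mol, two times the difference's 0.4 kcal/mol or more; whether the continuum model is right in itself, these counts do not say.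

This pair: a change of 0.4 kcal/mol in the difference, within the 1.0 kcal/mol that covers eight pairs in ten; the ranking is the same both times: the isopropyl member lies lower in the gas phase and in the conductor-like model of acetonitrile.

How often such an estimate holds was counted on some computed cases of the class; for further cases it may hold less often.

On the same geometries the more reliable ωB97M-V/def2-TZVP gives gas-phase reaction energies of +19.0 kcal/mol for the isopropyl member and +20.0 kcal/mol for the 3-chlorophenyl member. By those values the two reaction energies are too close to rank. In acetonitrile, by the same solvent shifts as above, they become +21.3 kcal/mol for the isopropyl member and +21.9 kcal/mol for the 3-chlorophenyl member, so there the two reaction energies are too close to rank.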